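The reactant `[H]/N=[C:4]1/[CH:6](O)[CH:9]1[C:3](N)=O` is a three-membered carbon ring made of C4, C6 and C9. C4 carries an exocyclic imine nitrogen, C6 carries a hydroxyl group, and C9 carries the carboxamide group through its carbonyl carbon C3. The product `[H]/N=[C:4]([C:3](N)=O)/[CH:9]=[CH:6]\O` is an open chain in which the carboxamide carbon C3 sits on the imine carbon C4, and C4 is joined to C9. Setting the two drawings side by side gives the list of changes. C3-C9 breaks. C4-C6 breaks, which opens the ring. C3-C4 forms. C6-C9, a single bond of the ring in the reactant, rises to a double bond that bears the hydroxyl group in the product. The four reacting atoms C3, C4, C6 and C9 make up a ring of four atoms at the transition state.

What would one expect from the structures alone? The forecaster pictured a shift of the carboxamide group coupled to the opening of the ring, with C3 partly bonded to both C9 and C4 at the transition state. The forecaster reasoned that the carbonyl of the migrating group could take up electron density and so ease the bridging. It thought that the hydroxyl group would help the cleavage of the ring bond, and that the opening of the small ring would favour the product. The forecaster argued that the barrier should nevertheless stay rather high, because the migrating carbon would have to bond to two centres while a ring bond is given up. For the geometry the forecaster expected C3-C9 to be stretched and C3-C4 to be somewhat longer than it, with the migrating group leaning toward its origin. It concluded that the breaking bond C3-C9 would be further along than the forming bond C3-C4.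

The geometry of the saddle point speaks to the two distances. The calculation places C3-C9 at 2.12 Å and C4-C6 at 1.55 Å and C3-C4 at 1.76 Å at the transition state. On the bond that the migrating carbon gives up: the forecast of 1.98 Å for C3-C9 came out 0.14 Å too short, which counts as a hit. On the bond that it makes: the forecast of 2.05 Å for C3-C4 came out 0.29 Å too long. The guess that C3-C4 would be longer than C3-C9, with the migrating group leaning toward its origin, did not hold.

Distances alone do not say what share of its change each bond has made, and for that the bond orders are needed; by bond order is meant the Wiberg bond order in the IAO basis, by charge the IAO charge, at B3LYP-D3(BJ)/def2-SVP on the data set's geometries. For the two bonds of the migrating carbon the calculation gives a bond order of 0.25 for C3-C9 at the transition state and a bond order of 0.51 for C3-C4. On the shares of change: C3-C9 has made 72% of its change in bond order, and C3-C4 has made 55% of its change in bond order. On the comparison of these two bonds: the blind forecast that C3-C9 would be further along than C3-C4 at the transition state has the numbers leaning in its favour: they put C3-C9 ahead, though not by enough on every measure for a firm call. The ring bond is a separate matter. The calculation gives a bond order of 0.79 for C4-C6 at the transition state, and C4-C6 has made 28% of its change in bond order. Against the bond to the migrating group, at the transition state, C3-C9 is further along than C4-C6. The same holds against the forming bond: at the transition state, C4-C6 is less advanced than C3-C4. For the remaining bond of the four the calculation gives a bond order of 1.05 for C6-C9 at the transition state. Where does the saddle point stand between the two sides? On average the three forming and breaking bonds stand at 51% of their change in bond order, and the saddle point is central.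

How is the charge spread over the four reacting atoms in this arrangement? The calculation finds C3 with a charge of 0.46 e at the transition state and C9 with a charge of -0.22 e, beside C4 with a charge of 0.13 e and C6 with a charge of 0.08 e.

Only now the energies, with a word on convention: what follows is electronic energy at B3LYP-D3/TZVP in the gas phase wherever nothing else is named, with each barrier counted from the reactant as the data set optimised it on its own. The RGD1 data set gives the energies, at B3LYP-D3/TZVP; ours, on the set's geometries, are the bond orders and charges, at B3LYP-D3(BJ)/def2-SVP; the set assigned the saddle point to this reaction with a trained classifier, and it reports no path followed from it at a DFT level. The data set lists this step in the opposite direction: the side told here as the reactant is the one that it lists as the product, and the barrier told here is counted from the data set's own energies of the saddle point and of that side. For the height of the step the calculation gives a barrier in electronic energy at B3LYP-D3/TZVP in the gas phase (above the reactant as the data set optimised it on its own) that comes to 79.8 kcal/mol. On this height: the blind forecast of 40.0 kcal/mol for the barrier in electronic energy at B3LYP-D3/TZVP in the gas phase (above the reactant as the data set optimised it on its own) came out 39.8 kcal/mol too low. The two sides are set against each other by a -22.9 kcal/mol reaction energy in electronic energy at B3LYP-D3/TZVP in the gas phase (between the molecules of the two sides, each as the data set optimised it on its own). For the back reaction the calculation gives a 102.7 kcal/mol reverse barrier in electronic energy at B3LYP-D3/TZVP in the gas phase (above the product as the data set optimised it on its own).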